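`C[B:5](C)[CH2:9]/[CH:2]=[CH:3]/c1ccc(Br)cc1`

Read the drawn structures from the boron end. B5 carries two methyl groups and a methylene carbon, C9, and C9 is joined to C2, a carbon with one hydrogen. C2 is double-bonded to C3, and C3 carries one hydrogen and a benzene ring with a bromine para to the point of attachment. The reaction as drawn is `C[B:5](C)[CH2:9]/[CH:2]=[CH:3]/c1ccc(Br)cc1>>C[B:5](C)[C@@H:3](c1ccc(Br)cc1)[CH:2]=[CH2:9]`. As drawn, from left to right, this step is a 1,3-borotropic shift of an allylboron compound.

In the reactant, `C[B:5](C)[CH2:9]/[CH:2]=[CH:3]/c1ccc(Br)cc1`, boron has three carbon neighbours, and neither structure carries a formal charge. The three carbons C9, C2 and C3 form a chain, with boron on one end and the ring on the other. C9 and the ring are drawn trans across the double bond between C2 and C3. The reacting atoms are B5, C9, C2 and C3. The two methyl groups remain on boron throughout the drawn change, and the ring keeps its bromine. B5-C3 forms, a new bond between boron and the carbon that bears the ring. B5-C9 breaks, which frees the methylene carbon from boron. C9-C2 rises to a double bond. C2-C3 drops to a single bond.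

What is new in the product, `[CH2:9]=[CH:2][C@@H:3]([B:5](C)C)c1ccc(Br)cc1`, is a terminal double bond with C9 as its methylene end, and a stereocentre at C3, drawn as one configuration. C3 now bears boron, the ring, one hydrogen and C2.

Both barriers are electronic energies in the gas phase, counted from the reactant at its lowest located minimum, on geometries from B3LYP-D3(BJ)/def2-SVP. Between M06-2X/def2-TZVP and ωB97M-V/def2-TZVP this step's barrier moves by +1.0 kcal/mol: from 11.9 kcal/mol to 12.9 kcal/mol. The 47 steps of its class computed alike show +1.5 kcal/mol in the median for that change, eight of ten between +1.2 kcal/mol and +1.7 kcal/mol: this step lies under the lower end of that span. The barrier at M06-2X/def2-TZVP with the class's median added came within 0.3 kcal/mol of the barrier at ωB97M-V/def2-TZVP in eight of ten or more of these steps: allow for as much on a next step of the class. Held against this step: the sum, 13.4 kcal/mol, lies 0.5 kcal/mol from the barrier at ωB97M-V/def2-TZVP, 12.9 kcal/mol: outside the allowance.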